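I start with the groups as drawn. In `C[Si](C)(C)[C@@H:9]1[C:3](=O)[CH:4]=[C:2]1c1ccccn1` a trimethylsilyl group sits on C9, a carbonyl oxygen sits on C3, and a 2-pyridyl group sits on C2. In `COC[C:2]1=[CH:4][C:3](=O)[C@H:9]1[Si](C)(C)C` the silyl group and the carbonyl are the same, and C2 carries a methoxymethyl group. Each reactant is a four-membered ring. I fix the one change: the group on C2.

Now the step itself. For the 2-pyridyl member it is `C[Si](C)(C)[C@@H:9]1[C:3](=O)[CH:4]=[C:2]1c1ccccn1>>C[Si](C)(C)/[CH:9]=[C:2](/c1ccccn1)[CH:4]=[C:3]=O`. For the methoxymethyl member it is `COC[C:2]1=[CH:4][C:3](=O)[C@H:9]1[Si](C)(C)C>>COC/[C:2]([CH:4]=[C:3]=O)=[CH:9]/[Si](C)(C)C`. I read the same bonds in both. C3-C9 breaks. C3-C4 rises to a double bond. C2-C9 rises to a double bond. C4-C2 drops to a single bond. C9 keeps its silyl group and C3 keeps its oxygen. The varied group stands on C2, an atom of two bonds that change order. C2 is also bonded to C9, one end of the breaking bond. That is where the change sits.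

Next, what one would expect from the structures alone. The forecaster reasoned that a flat 2-pyridyl ring would overlap with the growing pi system along C9, C2, C4 and C3. The forecaster argued that this delocalization would favour the partly opened structure over the closed ring. The forecaster thought that the methoxymethyl group would offer no such help, with its oxygen cut off by a methylene unit. The forecaster concluded that the 2-pyridyl member would have the lower barrier and that the conjugation would open a gap between the two barriers.

The level is ωB97M-V/def2-TZVP//B3LYP-D3(BJ)/def2-SVP in the gas phase and the energies are given in electronic energy, unless something else is named; a barrier is counted from the reactant at its lowest located minimum. On the order of the two members: the blind forecast that the 2-pyridyl member would have the lower barrier does not hold: the barrier in electronic energy above the reactant at its lowest located minimum at ωB97M-V/def2-TZVP//B3LYP-D3(BJ)/def2-SVP in the gas phase for the 2-pyridyl member, 25.0 kcal/mol, is higher than that for the methoxymethyl member, 23.2 kcal/mol. The blind forecast of 2.5 kcal/mol for the gap by which the 2-pyridyl member would lie below the other, both barriers taken in electronic energy above the reactant at its lowest located minimum at ωB97M-V/def2-TZVP//B3LYP-D3(BJ)/def2-SVP in the gas phase, came out 4.3 kcal/mol too large. I write the difference down once more, from one member to the other: the barrier in electronic energy above the reactant at its lowest located minimum at ωB97M-V/def2-TZVP//B3LYP-D3(BJ)/def2-SVP in the gas phase of the 2-pyridyl member lies 1.8 kcal/mol above that of the methoxymethyl member.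

Now I look inside each transition state. By bond order is meant the Wiberg bond order in the IAO basis, by charge the IAO charge, at B3LYP-D3(BJ)/def2-SVP. I take the breaking bond C3-C9 and its two ends, C3 and C9. The two members are about the same in the share of its change in bond order that C3-C9 has made, the charge on C3 and the charge on C9, all at the transition state. I ask where each saddle point stands on its path. The transition state is central in both members.

Where does each step end? I compare the ring with its open form, member by member. The reaction energy in electronic energy between the separate, relaxed molecules of the two sides at ωB97M-V/def2-TZVP//B3LYP-D3(BJ)/def2-SVP in the gas phase for the 2-pyridyl member, 3.9 kcal/mol, is higher than that for the methoxymethyl member, -2.5 kcal/mol.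

I have one more pair of barriers to look at. The barrier in electronic energy above the reactant at its lowest located minimum at B3LYP-D3(BJ)/def2-SVP in the gas phase for the 2-pyridyl member, 23.1 kcal/mol, is higher than that for the methoxymethyl member, 21.7 kcal/mol.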